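The bonds to be made in `CC(=O)/[CH:8]=[CH:5]/[CH:3]=[CH2:1].C=C[CH:7]=[O:2]>>C=C[C@H:7]1[C@H:8](C(C)=O)[CH:5]=[CH:3][CH2:1][O:2]1` are C8-C7 and C1-O2. As drawn, from left to right, this step is a hetero-Diels-Alder reaction of a diene with a heterodienophile. The left side holds two molecules. One is `[CH2:1]=[CH:3]/[CH:5]=[CH:8]/C(C)=O`, a methyl ketone in which the carbonyl carbon is attached to C8 of an open chain of four carbons, C8, C5, C3 and C1. That chain has double bonds at C8-C5 and C3-C1 and ends in a methylene group at C1, and the acetyl group and C3 are drawn trans across C8-C5. The other molecule is `C=C[CH:7]=[O:2]`, an aldehyde in which C7 carries O2 through a double bond, along with one hydrogen and a vinyl group. The right side holds one molecule, `C=C[C@@H:7]1[O:2][CH2:1][CH:3]=[CH:5][C@H:8]1C(C)=O`, a six-membered ring of C7, C8, C5, C3, C1 and O2. No pair of atoms bonded on the left is parted on the right: C8-C5, C3-C1 and C7-O2 each drop to a single bond, and C5-C3 rises to a double bond, the one double bond of the ring. O2 is an ether oxygen between C1 and C7. C7 and C8 are neighbouring stereocentres, with the vinyl group on C7 and the acetyl group on C8. All energies are electronic energies in the gas phase; only the level of the energy changes: the geometries are those of B3LYP-D3(BJ)/def2-SVP; each reaction energy is taken between the separate, relaxed molecules of the two sides. At B3LYP-D3(BJ)/def2-SVP this step's reaction energy is -17.6 kcal/mol; at B3LYP-D3(BJ)/def2-TZVP it is -10.8 kcal/mol; the shift is +6.8 kcal/mol. In this class, with 648 steps counted, shifts run from +4.2 kcal/mol to +7.8 kcal/mol in eight cases of ten, with a median of +6.6 kcal/mol; this step is among those counted and lies inside that span. For a further step of this class, add 6.6 kcal/mol to the value at B3LYP-D3(BJ)/def2-SVP, and the result estimates its reaction energy at B3LYP-D3(BJ)/def2-TZVP; the margin is 2.4 kcal/mol, that span's farthest reach from its median; it is the shift's spread that the margin measures: how near either level comes to the true value is another matter. This step by the rule: -17.6 kcal/mol plus 6.6 kcal/mol comes to -11.0 kcal/mol; the value computed at B3LYP-D3(BJ)/def2-TZVP is -10.8 kcal/mol; 0.2 kcal/mol apart, inside the margin. With the geometries unchanged, a better level, ωB97M-V/def2-TZVP, gives this step a reaction energy of -20.8 kcal/mol.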